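Which groups sit on the reacting atoms? The step is drawn as `CC(=O)Oc1cccc(-[n:1]2[n:8][c:5](C)[o:9][c:4]2=O)c1>>CC(=O)Oc1cccc([N-:1][N+:8]#[C:5]C)c1.O=[C:4]=[O:9]`. The reactant holds a ring of five atoms, with N1, N8, C5, O9 and C4 in that order around it. N1 carries the benzene ring, and that benzene ring bears an acetoxy group in the meta position to N1. C5 carries a methyl group. C4 carries an exocyclic carbonyl oxygen. N8 and O9 carry nothing beyond their ring neighbours.

Where do these atoms end up? The right-hand side holds two molecules. C4 and O9 reappear, with the exocyclic oxygen, in carbon dioxide, `O=C=O`. N1, N8 and C5 stay linked as a chain in `C[C:5]#[N+:8][N-:1]c1cccc(OC(C)=O)c1`, with the benzene ring on N1 and the methyl group on C5. The acetoxy group appears unchanged on the right-hand side.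

Which bonds does the drawing require to change? C5-O9 breaks and N1-C4 breaks. These two cuts lie on either side of the link between C4 and O9, so the ring parts into two fragments, one of two ring atoms and one of three. C4-O9 rises to a double bond. C5-N8 rises to a triple bond.

What formal charges appear? The reactant is drawn with none. In the chain, N1 bears a minus and N8 a plus, so the chain is neutral overall, and carbon dioxide is drawn with no charges at all.

How high is the saddle point on the way from the ring to the two fragments?

Energies are electronic, at B3LYP-D3(BJ)/def2-SVP; the barrier is counted from the minimum at the reactant end of the path; each number in a solvent rests on single points at the gas-phase geometries and is set against the gas phase; 0.5 kcal/mol or less counts as about the same. The calculation finds a barrier of 53.3 kcal/mol in the gas phase.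

For acetonitrile, the conductor-like model lowers the barrier by 3.7 kcal/mol; SMD lowers it by 3.5 kcal/mol. For toluene, the conductor-like model lowers the barrier by 2.0 kcal/mol; SMD lowers it by 1.9 kcal/mol. Of the two solvents in the conductor-like model, acetonitrile gives the lower barrier, by 1.7 kcal/mol.

Charges are IAO charges. The labelled atoms are the ring atoms N1, N8, C5, O9 and C4 as drawn, and the bonds that change at them are C5-O9 and N1-C4, which break, and C5-N8, C4-O9 and N8-N1, which change in order. Signs aside, the labelled atoms bear about as much charge at the transition state as at the reactant end of the path. In every 100 steps computed alike whose labelled atoms bear about as much charge, signs aside, at the transition state, acetonitrile in the conductor-like model lowers the barrier in 46, raises it in 18 and leaves it about the same in 36: this step belongs to the 46 with the lower barrier; in SMD acetonitrile lowers this step's barrier.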